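A: The drawing is `c1c2n(nnc2ccc1)OC([c:4]1[cH:1][c:6]([O:12][C:5](C)([CH:2]=[CH2:8])C)[cH:11]c(O)[cH:9]1)=O>>c1c2c(ccc1)nnn2OC(=O)[C:4]1=[CH:9]C(=[CH:11][C:6]([C@H:1]1[CH2:8][CH:2]=[C:5](C)C)=[O:12])O`. C5 carries two methyl groups, the vinyl carbons C2 and C8, and the ether oxygen O12. O12 is bonded to the ring carbon C6.

B: What flanks C6 in the ring?

A: On one side is C11, on the other C1, and each has one hydrogen. The neighbour of C1 is C4, which bears the ester group. The hydroxyl group stands on the ring carbon between C11 and C9, and C9 is joined to C4.

B: So the ester group is one atom away from C1, and the hydroxyl group is further out. Which bonds have to change?

A: As drawn, the step is a Claisen shift of an allyl aryl ether. C8-C1 forms and C5-O12 breaks. In the product, C1 holds its hydrogen and the new side chain, and O12-C6 rises to a double bond. C2-C5 and C9-C4 rise to double bonds as well. C8-C2, C6-C1, C4-C1 and C6-C11 drop to single bonds.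

B: That leaves several things open. How long are C8-C1 and C5-O12 in the transition state? What are their bond orders? How high is the barrier, and where does the step come out in energy?

A: Take the lengths. The optimised saddle point has 2.19 Å for C8-C1 and 2.18 Å for C5-O12 at the transition state. Beside those stand a C5-O12 distance of 1.46 Å at the reactant end of the path and a C8-C1 distance of 1.57 Å in the path's last minimum.

B: And the bond orders of those two bonds?

A: For these numbers, bond orders are Wiberg's, computed with GFN2-xTB. The saddle point shows a bond order of 0.33 for C8-C1 in the transition structure and a bond order of 0.23 for C5-O12.

B: What about the bonds that only change their order, around C1 and in the side chain?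

A: Around C1 the calculation yields a bond order of 1.18 for C6-C1 and a bond order of 1.25 for C4-C1. In the rest of the ring there is a bond order of 1.20 for C6-C11 and a bond order of 1.48 for C9-C4, while the oxygen shows a bond order of 1.47 for O12-C6. The side chain has a bond order of 1.41 for C2-C5 and a bond order of 1.48 for C8-C2.

B: Now the energy. How large is the barrier?

A: The source of the energies and geometries is OrbMol v2 (a neural network potential). For the energies, counting starts at the path's first minimum, with gas-phase electronic energy, if nothing else is said. The climb comes out as a barrier of 32.4 kcal/mol. The barrier comes from a single starting conformer.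

B: And where does the step come out?

A: The calculation puts the step at a reaction energy of 7.0 kcal/mol, from start to end of the path. The potential was built to copy ωB97M-V in def2-TZVPD. The energy of the saddle point was lowered by three tenths of a kcal/mol, a shift fitted to DFT on similar steps.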